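For the step `C(NC(=O)C)[C@H]1CN(C(O1)=O)c1ccc(c(F)c1)-c1ccc(CN)c([c:7]1)OC[CH:4]=[CH2:6]>>c12OC[C@@H:4]([CH2:6])[c:7]1c(-c1c(cc(N3C[C@@H](OC3=O)CNC(=O)C)cc1)F)ccc2CN`, how long is C4-C7 in the transition structure, and how high does the barrier lie?

C7 is a ring carbon that bears no hydrogen in the reactant as drawn. On one side it has the ring carbon carrying the allyl ether oxygen, and on the other the ring carbon carrying the fluorinated aryl ring. C4 is the internal alkene carbon of the allyl group, bonded to the ether methylene, and C6 is the terminal alkene carbon. One bond forms, C4-C7, and C6-C4 drops to a single bond. In the product, C6 is a methylene end that carries the unpaired electron. As drawn, the step is an attack of an aryl radical on an allyl group that closes a five-membered ring.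

The forecaster reasoned that the aryl radical would be very reactive and unstabilised. It judged that swapping an alkene pi bond for a strong bond between an aromatic and an aliphatic carbon would release much energy. The transition state should therefore be early, and the forming C4-C7 bond should therefore be long there. The forecaster expected the allyl group to rotate out of the ring plane to reach C7, and it thought this cost would make up most of the barrier.

The alkene of the reactant shows C6-C4 measuring 1.32 Å in the path's first minimum. The optimised saddle point shows C6-C4 measuring 1.35 Å at the transition state, beside a C4-C7 distance of 2.31 Å at the transition state. The guess of 2.32 Å for C4-C7 proved 0.01 Å too long. The product has C6-C4 at 1.49 Å in the path's last minimum and a C4-C7 distance of 1.52 Å in the path's last minimum.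

Now the energies: counting starts at the starting minimum, in gas-phase electronic energy. A neural network potential named OrbMol v2 produced both energies and geometries. The computation yields a barrier that comes to 4.1 kcal/mol. The blind forecast of 5.5 kcal/mol for the barrier turned out 1.4 kcal/mol too high. The barrier rests on one initial conformer.

Where does the step finish? The balance is a reaction energy that comes to -33.0 kcal/mol from one end of the path to the other. The potential was built to copy ωB97M-V with def2-TZVPD.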